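A: Start from the drawn reactant, `[H]/N=C1/CC[CH2:6][O:3]1`. It is a ring of five atoms, with an imine group on the ring carbon next to O3. On the other side of O3 sits C6, a methylene carbon that carries H6a and H6b.

B: And the products?

A: `[H][H]` and `[H]/N=C1/CC[C-:6]=[O+:3]1`. Both hydrogens come from the same carbon. C6-H6a breaks, C6-H6b breaks, and H6a-H6b forms. C6 is left with two ring neighbours and a formal negative charge, O3 bears the formal positive charge, and C6-O3 rises to a double bond.

B: What do the reacting atoms look like at the saddle point?

A: C6, H6a and H6b form a ring of three there. O3 stands outside that ring, and so does the C6-O3 bond.

B: Before any energy, I want the convention.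

A: Here it is: the level is B3LYP-D3(BJ)/def2-SVP in the gas phase and the energies are given in electronic energy, unless something else is named; a barrier is counted from the minimum at the reactant end of the path. The other levels are single points on the structures found that way.

B: How high is the barrier at the geometry's own level?

A: The calculation finds a 90.0 kcal/mol barrier in electronic energy above the minimum at the reactant end of the path at B3LYP-D3(BJ)/def2-SVP in the gas phase.

B: What does the same step cost once the dispersion term is left out?

A: That single point yields a 90.7 kcal/mol barrier in electronic energy above the minimum at the reactant end of the path at B3LYP/def2-SVP//B3LYP-D3(BJ)/def2-SVP in the gas phase.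

B: Next in line by name?

A: There the step has a 95.8 kcal/mol barrier in electronic energy above the minimum at the reactant end of the path at M06-2X/def2-TZVP//B3LYP-D3(BJ)/def2-SVP in the gas phase.

B: And the remaining level?

A: It comes out with a 93.4 kcal/mol barrier in electronic energy above the minimum at the reactant end of the path at ωB97M-V/def2-TZVP//B3LYP-D3(BJ)/def2-SVP in the gas phase.

B: Now the reaction energies, in the same order. Where does the product pair lie?

A: The geometry's own level has a reaction energy in electronic energy between the minima at the two ends of the path at B3LYP-D3(BJ)/def2-SVP in the gas phase that comes to 80.2 kcal/mol. Leaving the dispersion term out yields a reaction energy in electronic energy between the minima at the two ends of the path at B3LYP/def2-SVP//B3LYP-D3(BJ)/def2-SVP in the gas phase that comes to 79.4 kcal/mol.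

B: And the two others?

A: One has a reaction energy in electronic energy between the minima at the two ends of the path at M06-2X/def2-TZVP//B3LYP-D3(BJ)/def2-SVP in the gas phase that comes to 79.6 kcal/mol. The other has a reaction energy in electronic energy between the minima at the two ends of the path at ωB97M-V/def2-TZVP//B3LYP-D3(BJ)/def2-SVP in the gas phase that comes to 77.9 kcal/mol.

B: Then the shifts of the barrier against the geometry's own level. What does the dispersion term do?

A: At B3LYP-D3(BJ)/def2-SVP, in electronic energy, the D3(BJ) dispersion term moves the barrier, counted from the minimum at the reactant end of the path, by 0.7 kcal/mol, which counts as about the same.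

B: The next level?

A: Set against B3LYP-D3(BJ)/def2-SVP, M06-2X/def2-TZVP//B3LYP-D3(BJ)/def2-SVP raises the barrier, counted from the minimum at the reactant end of the path, by 5.9 kcal/mol, both in electronic energy in the gas phase.

B: And the remaining one?

A: Set against B3LYP-D3(BJ)/def2-SVP, ωB97M-V/def2-TZVP//B3LYP-D3(BJ)/def2-SVP raises the barrier, counted from the minimum at the reactant end of the path, by 3.4 kcal/mol, both in electronic energy in the gas phase.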